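The forecaster judged at first sight that nothing about the groups would favour this step. The step as drawn is `C[C:4](=[O:5])[O:7][CH:3]=O.N=[CH2:9]>>C[C:4]([OH:5])=[O:7].[H]/N=[CH:9]\[CH:3]=O`. In it, partner A is `[CH2:9]=N`, which bears H9 and C9, and partner B is `C[C:4](=[O:5])[O:7][CH:3]=O`, which bears C3, C4, O5 and O7. In partner B, O7 links C3 to C4, and C4 carries O5 and a methyl group. In partner A, C9 is double-bonded to nitrogen and carries H9. Reading the two sides against each other, C3-C9 and O5-H9 form, H9-C9 and O7-C3 break, C4-O5 drops to a single bond and C4-O7 rises to a double bond. The reacting atoms H9, C9, C3, O7, C4 and O5 make up a ring of six atoms at the transition state.

The forecaster reasoned that C9 would be electrophilic and would bring no electronic push to its attack on C3. It argued that H9 would be neither acidic nor hydridic. The forecaster thought that O5 would be only weakly basic. Some help was expected from the acetate portion, which should leave readily once O5 took up H9. The forecaster concluded that breaking a strong carbon-hydrogen bond while a new carbon-carbon bond formed in a cyclic array should cost more than any polar addition would. The forecaster judged the carbon-hydrogen cleavage to be the hardest part. It inferred that the transition state should come late. It pictured H9 well detached from C9 and O7-C3 strongly stretched.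

With that reasoning laid out, the question turns to the height of the saddle point. Throughout what comes next, energies are given in electronic energy at ωB97M-V/def2-TZVP//B3LYP-D3(BJ)/def2-SVP in the gas phase, unless something else is named, and a barrier is counted from the separated molecules. One figure for the climb is a 49.3 kcal/mol barrier in electronic energy above the separated molecules at B3LYP-D3(BJ)/def2-SVP in the gas phase. The figure on the reference footing is a 56.3 kcal/mol barrier in electronic energy above the separated molecules at ωB97M-V/def2-TZVP//B3LYP-D3(BJ)/def2-SVP in the gas phase. The blind forecast of 52.0 kcal/mol for the barrier in electronic energy above the separated molecules at ωB97M-V/def2-TZVP//B3LYP-D3(BJ)/def2-SVP in the gas phase came out 4.3 kcal/mol too low. Between the two ends of the step, the calculation has a reaction energy in electronic energy between the separate, relaxed molecules of the two sides at ωB97M-V/def2-TZVP//B3LYP-D3(BJ)/def2-SVP in the gas phase that comes to -0.4 kcal/mol.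

The next question is what each partner pays to reach this geometry. The electronic distortion energy of partner A at B3LYP-D3(BJ)/def2-SVP in the gas phase, 23.2 kcal/mol, is smaller than that of partner B, 39.5 kcal/mol. Between the pair, once distorted, stands an electronic interaction energy of -13.5 kcal/mol between the two distorted partners at the transition state at B3LYP-D3(BJ)/def2-SVP in the gas phase. The frontier orbitals of the separate partners include the HOMO of partner A at -7.3 eV at B3LYP-D3(BJ)/def2-SVP and the LUMO of partner B at -1.3 eV at B3LYP-D3(BJ)/def2-SVP. The gap from the HOMO of partner B to the LUMO of partner A at B3LYP-D3(BJ)/def2-SVP, 7.5 eV, is larger than the gap from the HOMO of partner A to the LUMO of partner B at B3LYP-D3(BJ)/def2-SVP, 6.0 eV.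

The geometry of the saddle point comes next, opening with the two bonds that break. The path starts from H9-C9 measuring 1.11 Å at the reactant end of the path, and then comes H9-C9 measuring 1.34 Å at the transition state. The forecast of 1.38 Å for H9-C9 came out 0.04 Å too long, which counts as a hit. For the other breaking bond, the path has O7-C3 measuring 1.40 Å at the reactant end of the path, and then O7-C3 measuring 1.74 Å at the transition state. The forecast of 1.95 Å for O7-C3 came out 0.21 Å too long. For the bonds that form, the optimised structure has C3-C9 measuring 1.95 Å and O5-H9 measuring 1.26 Å.

Electron counts give the remaining measures, and here by bond order is meant the Wiberg bond order in the IAO basis, by charge the IAO charge, at B3LYP-D3(BJ)/def2-SVP. Between the partners, partner A has given up 0.13 e of charge at the transition state, and partner B has taken up 0.13 e of charge at the transition state. How far each bond has travelled is the last question. For the transfer of H9, H9-C9 stands at 54% of its change in bond order at the transition state, and O5-H9 stands at 54% of its change in bond order. H9-C9 and O5-H9 are about equally far along at the transition state. Around C3, O7-C3 stands at 47% of its change in bond order at the transition state, and C3-C9 stands at 44% of its change in bond order. At the transition state, O7-C3 and C3-C9 are about equally far along. The path has a single stage, with a synchronicity of 0.94 at the transition state. For the saddle point as a whole, on average the four forming and breaking bonds stand at 50% of their change in bond order at the transition state. The blind forecast that the transition state would be late does not hold: the saddle point is central.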